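How far along its path does the saddle point of this step lie, and where does that stand among steps of its kind?

The ring of atoms in which the bonds change is the place to begin, and the reaction as drawn shows who belongs to it: `CC(=O)/[CH:3]=[N+:7](/C)[O-:6].O=C(C(F)(F)F)[CH:1]=[CH2:8]>>CC(=O)[C@H:3]1[N:7](C)[O:6][C@H:1](C(=O)C(F)(F)F)[CH2:8]1`.

As drawn, from left to right, this step is a 1,3-dipolar cycloaddition of a nitrone to an alkene.

Take the reacting atoms one at a time. At the saddle point C3, N7, O6, C1 and C8 form a ring of five atoms, and the shape of this transition state is endo. Three of these atoms come from the nitrone. C3 carries one hydrogen and an acetyl group, whose carbonyl carbon is bonded directly to C3, and a double bond joins C3 to N7. N7 carries a methyl group and the formal positive charge. O6 is bonded to N7 alone and carries the formal negative charge.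

The other two atoms come from the alkene, and a double bond joins them. C1 carries one hydrogen and a trifluoroacetyl group: its carbonyl carbon sits directly on C1 and holds the trifluoromethyl group. C8 is a methylene end with two hydrogens and no other substituent.

Now the bonds. Two bonds form, and each joins one partner to the other. C3-C8 is the new bond from the acetyl-bearing carbon of the nitrone to the methylene end of the alkene. O6-C1 is the new bond from the nitrone oxygen to the alkene carbon that bears the trifluoroacetyl group. C3-N7 drops to a single bond, and C8-C1 drops to a single bond. N7-O6 is drawn as a single bond on both sides of the arrow, and no bond is drawn as breaking.

In the product as drawn, the formal charges on N7 and O6 are gone. The atoms are closed in the order C3, N7, O6, C1, C8 and back to C3. The methyl group stays on N7, the acetyl group stays on C3, and the trifluoroacetyl group stays on C1. C8 is now a ring methylene between C3 and C1, and C3 and C1 each keep their hydrogen and are drawn as stereocentres.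

A bond's progress is the share made of its change in Wiberg bond order from end to end of the path; the energies, electronic, in the gas phase, at B3LYP-D3(BJ)/def2-SVP, count from the complex of the two partners. This step's barrier is 11.9 kcal/mol and its reaction energy -14.2 kcal/mol. The saddle point in numbers: C3-C8 1.96 Å (bond order 0.52) and O6-C1 2.36 Å (bond order 0.21). At the saddle point the two forming bonds have come 37% of their way on the mean; its class, 415 steps computed alike, has a median of 39%, with eight of ten from 30% to 42%: this step lies inside that span. Halved at the median of their reaction energies, -20.9 kcal/mol, these steps show a median of 37% at the saddle points of the more downhill half and of 41% in the other half: in this class the bonds have come less far at the saddle points of the more downhill steps; this step is of the less downhill half. Its class beside two others computed alike, in the order of their median reaction energies; each gives that median and the median of how far the bonds have come at the saddle points: a 1,3-dipolar cycloaddition of a nitrile sulfide to an alkyne, 205 steps: -75.4 kcal/mol, 18%; this step's class, 415 steps: -20.9 kcal/mol, 39%; a loss of dihydrogen from a cyclohexa-1,4-diene to an arene, 45 steps: -3.4 kcal/mol, 47%. A next step of this step's class has 9 points to allow for around the class's median: eight of ten or more of its steps keep within that; less far the more downhill that next step is.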